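`c1ccc(C/[C:5](=[O+:7]/[O-:2])[CH2:8]c2ccccn2)nc1`

As a synthetic chemist, I begin with the groups around the reacting atoms. C5 is the carbon of a carbonyl oxide: it carries O7, which has the formal plus charge, and O7 carries O2, the end oxygen with the formal minus charge. C5 also carries two methylene groups, and each of these bears a pyridine ring, joined through the ring carbon next to the nitrogen. C8 is one of the two methylene carbons, and H8 is one of its hydrogens. The step as drawn is `c1ccc(C/[C:5](=[O+:7]/[O-:2])[CH2:8]c2ccccn2)nc1>>c1ccc(C/[C:5]([O:7][OH:2])=[CH:8]\c2ccccn2)nc1`. H8 leaves C8 and ends up on O2, so H8-O2 forms and H8-C8 breaks. In the product C8-C5 is drawn as a double bond and C5-O7 as a single bond, while the other methylene group and its pyridine ring stay as they were. The step drawn here, read from left to right, is a 1,4-shift of a hydrogen from the syn alkyl group of a carbonyl oxide to its end oxygen.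

Two questions are open for anyone planning to handle this compound. How high is the barrier for this step, and how far does the number differ from one level of theory to another? The saddle point and the minima on both sides were optimised once, at B3LYP-D3(BJ)/def2-SVP, and every other level here is a single point on those geometries. Energies are given in electronic energy at B3LYP-D3(BJ)/def2-SVP in the gas phase, unless something else is named, and a barrier is counted from the reactant at its lowest located minimum. For this step the calculation finds a 15.4 kcal/mol barrier in electronic energy above the reactant at its lowest located minimum at B3LYP-D3(BJ)/def2-SVP in the gas phase. The step as a whole comes with a -27.0 kcal/mol reaction energy in electronic energy between the separate, relaxed molecules of the two sides at B3LYP-D3(BJ)/def2-SVP in the gas phase.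

What does the dispersion term do to that barrier? At B3LYP-D3(BJ)/def2-SVP, in electronic energy, the D3(BJ) dispersion term moves the barrier, counted from the reactant at its lowest located minimum, by 0.7 kcal/mol, which counts as about the same. With that term taken off the energies, the barrier stands at a 14.7 kcal/mol barrier in electronic energy above the reactant at its lowest located minimum at B3LYP/def2-SVP//B3LYP-D3(BJ)/def2-SVP in the gas phase. For the whole step there is a -30.7 kcal/mol reaction energy in electronic energy between the separate, relaxed molecules of the two sides at B3LYP/def2-SVP//B3LYP-D3(BJ)/def2-SVP in the gas phase.

A change of functional comes next, with the basis set kept. On those geometries the step has a 13.7 kcal/mol barrier in electronic energy above the reactant at its lowest located minimum at PBE0-D3(BJ)/def2-SVP//B3LYP-D3(BJ)/def2-SVP in the gas phase. The two sides are then set apart by a -27.2 kcal/mol reaction energy in electronic energy between the separate, relaxed molecules of the two sides at PBE0-D3(BJ)/def2-SVP//B3LYP-D3(BJ)/def2-SVP in the gas phase. Set against B3LYP-D3(BJ)/def2-SVP, PBE0-D3(BJ)/def2-SVP//B3LYP-D3(BJ)/def2-SVP lowers the barrier, counted from the reactant at its lowest located minimum, by 1.7 kcal/mol, both in electronic energy in the gas phase.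

Now the basis set changes, with that functional kept. Here the step has a 14.5 kcal/mol barrier in electronic energy above the reactant at its lowest located minimum at PBE0-D3(BJ)/def2-TZVP//B3LYP-D3(BJ)/def2-SVP in the gas phase. Its energy balance is a -23.6 kcal/mol reaction energy in electronic energy between the separate, relaxed molecules of the two sides at PBE0-D3(BJ)/def2-TZVP//B3LYP-D3(BJ)/def2-SVP in the gas phase. Set against B3LYP-D3(BJ)/def2-SVP, PBE0-D3(BJ)/def2-TZVP//B3LYP-D3(BJ)/def2-SVP moves the barrier, counted from the reactant at its lowest located minimum, by 0.9 kcal/mol, which counts as about the same, both in electronic energy in the gas phase.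

One more functional remains, again on two basis sets. On the same geometries, with the basis set of the optimisation, the step has a 15.8 kcal/mol barrier in electronic energy above the reactant at its lowest located minimum at ωB97X-D/def2-SVP//B3LYP-D3(BJ)/def2-SVP in the gas phase. The energy balance there is a -25.5 kcal/mol reaction energy in electronic energy between the separate, relaxed molecules of the two sides at ωB97X-D/def2-SVP//B3LYP-D3(BJ)/def2-SVP in the gas phase. Set against B3LYP-D3(BJ)/def2-SVP, ωB97X-D/def2-SVP//B3LYP-D3(BJ)/def2-SVP moves the barrier, counted from the reactant at its lowest located minimum, by 0.4 kcal/mol, which counts as about the same, both in electronic energy in the gas phase.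

The last level changes the basis set once again. On those geometries the step has a 17.8 kcal/mol barrier in electronic energy above the reactant at its lowest located minimum at ωB97X-D/6-311+G(d,p)//B3LYP-D3(BJ)/def2-SVP in the gas phase. The energy balance is a -21.1 kcal/mol reaction energy in electronic energy between the separate, relaxed molecules of the two sides at ωB97X-D/6-311+G(d,p)//B3LYP-D3(BJ)/def2-SVP in the gas phase. Set against B3LYP-D3(BJ)/def2-SVP, ωB97X-D/6-311+G(d,p)//B3LYP-D3(BJ)/def2-SVP raises the barrier, counted from the reactant at its lowest located minimum, by 2.4 kcal/mol, both in electronic energy in the gas phase.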